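`C[C:1]#[N+:9][C-:2](c1ccc([N+](=O)[O-])cc1)[CH:8]=[CH2:3]>>C[C:1]1=[N:9][C:2](c2ccc([N+](=O)[O-])cc2)=[CH:8][CH2:3]1`

`CO[C-:2]([CH:8]=[CH2:3])[N+:9]#[C:1]C>>CO[C:2]1=[CH:8][CH2:3][C:1](C)=[N:9]1`

The two reactions drawn here belong to one class: read from left to right, each is a 1,5-electrocyclisation of a C-vinyl nitrile ylide.

The two structures differ at one place, the group on C2: the 4-nitrophenyl member carries a benzene ring joined to C2 through a ring carbon, with a nitro group at the para position, and the methoxy member carries a methoxy group joined to C2 through its oxygen. All else is common to both. Each reactant holds a chain of five atoms, C1, N9, C2, C8 and C3. C1 bears a methyl group and is drawn triply bonded to N9; N9 carries a formal positive charge and C2 a formal negative charge; C8 and C3 make up the vinyl group on C2, with C3 as its methylene end.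

In each reaction the two ends of that chain join: C1-C3 forms, and it is the one new bond. No bond breaks. C2-C8 rises to a double bond, and C8-C3 drops to a single bond. N9 stays bonded to both C1 and C2, and its link to C1 is drawn double in the product.

The varied group stands on C2, which is neither end of the new bond: C2 is bonded to C8 and N9, and these two are bonded to C3 and C1 in turn. Each product is a neutral five-membered ring of C1, C3, C8, C2 and N9, with the methyl group on C1, a methylene group at C3 and the varied group on C2.

Two barriers that lie 1.0 kcal/mol or less apart count as too close to call; a barrier means, for both members, the height above the reactant at its lowest located minimum; one set of geometries, from B3LYP-D3(BJ)/def2-SVP, serves both kinds of energy, and the harmonic frequencies come from there too; the numbers compared are barriers at B3LYP-D3(BJ)/def2-SVP in the gas phase; for the free energies every molecule counts as an ideal gas at 1 atm and 298.15 K.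

In electronic energy one finds a barrier of 11.7 kcal/mol for the 4-nitrophenyl member and of 10.1 kcal/mol for the methoxy member: the two lie 1.6 kcal/mol apart, and the methoxy member has the lower barrier.

The barriers in free energy are 12.7 kcal/mol for the 4-nitrophenyl member and 11.1 kcal/mol for the methoxy member; between the two lies a gap of 1.6 kcal/mol, the methoxy member being the lower.

From electronic energy to free energy the 4-nitrophenyl member's barrier moves by +1.0 kcal/mol and the methoxy member's by +1.0 kcal/mol; the gap, the methoxy member's barrier less the 4-nitrophenyl member's, stays at -1.6 kcal/mol: unchanged to the tenth.

Among 112 counted pairs that 98 reactions of the class form, a single barrier moves by a median of 0.8 kcal/mol, the gap of a pair by a median of 0.4 kcal/mol, signs left aside; eight of ten gaps stay within 1.1 kcal/mol; among the 57 pairs with a called gap in electronic energy the order is the same in free energy for 43, the other way round for 1 and too close to call for 13; the count takes in this pair too.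

When a further pair of the class is taken up, take the gap in electronic energy as the estimate of the gap in free energy, usually to within 1.1 kcal/mol; the barriers themselves move at least twice as far: 0.8 kcal/mol in the median against 0.4 kcal/mol; the 1.1 kcal/mol comes from the spread of the gaps' moves and says nothing of the error of the harmonic treatment.

Here the gap moves by 0.0 kcal/mol, which is within the allowance of 1.1 kcal/mol; and the order stands: the lower barrier is the methoxy member's in electronic energy and in free energy.

How often such an estimate holds was counted on some computed cases of the class; for further cases it may hold less often.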